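`CC(C)/[CH:1]=[S+:4]/[O-:3].CCCC[C:9]#[CH:7]`

When someone quotes the barrier of a step, which number is meant?

Start with the ring of five atoms in which the bonds change: C1, S4, O3, C7 and C9. The step as drawn is `CC(C)/[CH:1]=[S+:4]/[O-:3].CCCC[C:9]#[CH:7]>>CCCC[C:9]1=[CH:7][O:3][S:4][C@H:1]1C(C)C`. As drawn, from left to right, this step is a 1,3-dipolar cycloaddition of a sulfine (a thiocarbonyl oxide) to an alkyne. Read the left side atom by atom. In the sulfine, C1 carries the isopropyl group and one hydrogen and is double-bonded to S4; S4 bears a formal positive charge and is joined to O3, which bears a formal negative charge. In the alkyne, C7 is the terminal carbon with its hydrogen, and C9 carries the butyl chain. Now read the right side. The new bond C1-C9 forms, the new bond O3-C7 forms, and the chain C1, S4, O3 closes with C7 and C9 into a five-membered ring. C1-S4 drops to a single bond, and C9-C7 is drawn double in the product, where it was triple in the alkyne.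

One saddle point separates these two ends, and your question splits into several. How high is it? From which starting point is it counted? What happens to the number when the level of theory changes? And where does the step end up?

A first number needs a convention: what follows is electronic energy at ωB97M-V/def2-TZVP on geometries from B3LYP-D3(BJ)/def2-SVP in the gas phase wherever nothing else is named, with each barrier counted from the separated molecules. The calculation gives this step a barrier of 23.5 kcal/mol in electronic energy above the separated molecules at ωB97M-V/def2-TZVP//B3LYP-D3(BJ)/def2-SVP in the gas phase.

The two partners also form a complex, and that minimum at the reactant end of the path is a starting point of its own. Start there and the same saddle point carries a barrier of 26.8 kcal/mol in electronic energy above the complex of the two partners at ωB97M-V/def2-TZVP//B3LYP-D3(BJ)/def2-SVP in the gas phase.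

How wide is the gap between the two starting points at the level that produced the geometries? Counted from the complex of the two partners the barrier in electronic energy at B3LYP-D3(BJ)/def2-SVP in the gas phase is 6.6 kcal/mol higher than counted from the separated molecules. One caution: in a basis of this size each partner borrows the other's basis functions once the two are close, which lowers the complex and the transition state by a few kcal/mol against the separated molecules (basis-set superposition).

Now hold the geometries still and change only the energy method. On the geometries optimised at B3LYP-D3(BJ)/def2-SVP, the saddle point's and those of the minima on both sides, the barrier in electronic energy above the separated molecules in the gas phase comes to 12.7 kcal/mol at B3LYP-D3(BJ)/def2-SVP, 21.1 kcal/mol at B3LYP-D3(BJ)/def2-TZVP, 23.8 kcal/mol at M06-2X/def2-TZVP, 25.8 kcal/mol at ωB97X-D/def2-TZVP and 23.5 kcal/mol at ωB97M-V/def2-TZVP. Set each of these against the geometries' own level. Staying with the same functional, in electronic energy in the gas phase, the change from B3LYP-D3(BJ)/def2-SVP to B3LYP-D3(BJ)/def2-TZVP//B3LYP-D3(BJ)/def2-SVP raises the barrier, counted from the separated molecules, by 8.4 kcal/mol. Moving to a different functional, in electronic energy in the gas phase, the change from B3LYP-D3(BJ)/def2-SVP to M06-2X/def2-TZVP//B3LYP-D3(BJ)/def2-SVP raises the barrier, counted from the separated molecules, by 11.1 kcal/mol. With a third functional, in electronic energy in the gas phase, the change from B3LYP-D3(BJ)/def2-SVP to ωB97X-D/def2-TZVP//B3LYP-D3(BJ)/def2-SVP raises the barrier, counted from the separated molecules, by 13.1 kcal/mol.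

That leaves the other end of the path. The step has a reaction energy of -57.2 kcal/mol in electronic energy between the minima at the two ends of the path at B3LYP-D3(BJ)/def2-SVP in the gas phase. The calculation returns a reaction energy of -47.2 kcal/mol in electronic energy between the minima at the two ends of the path at ωB97M-V/def2-TZVP//B3LYP-D3(BJ)/def2-SVP in the gas phase.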